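`C[C@@H:5]1[CH:8]=[C:9](Br)[CH2:7][C:6]1=[O:1]>>C/[CH:5]=[CH:8]/[C:9](Br)=[CH2:7].[C-:6]#[O+:1]`

`C[C@H:5]1[CH:8]=[C:9](C=O)[CH2:7][C:6]1=[O:1]>>C/[CH:5]=[CH:8]/[C:9](C=O)=[CH2:7].[C-:6]#[O+:1]`

The two reactions shown share their class: either one, taken from left to right as drawn, is a cheletropic loss of carbon monoxide from a cyclic ketone to a diene.

What stays the same in the bromo member and the formyl member is the frame: on the left-hand side of each stands a five-membered cyclic ketone with one ring double bond and a methyl group, and on the right-hand side stand an open-chain diene and carbon monoxide. The ketone ring runs through C5, C8, C9, C7 and C6, with O1 on C6. In both reactions C5-C6 and C7-C6 break, and C6 leaves with O1 as carbon monoxide. C5-C8 rises to a double bond, C9-C7 rises to a double bond, and C8-C9 drops to a single bond; C6-O1, double on the left, is triple on the right. The one group changed is a bromine atom in the bromo member and a formyl group, bound through its carbon, in the formyl member. On each side it sits on C9, an atom of C8-C9 and C9-C7, next to C7, an end of the broken C7-C6.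

The reaction energies compared come from the single level B3LYP-D3(BJ)/def2-SVP, for the gas phase; reactants and products keep the structures optimised at B3LYP-D3(BJ)/def2-SVP, where their harmonic frequencies are computed as well; two reaction energies within 1.0 kcal/mol of each other are too close to call; otherwise the more negative one is named as the lower; one definition serves both members: right-hand side less left-hand side, taken between the separate, relaxed molecules of the two sides; a molecule's zero-point-corrected energy takes in, beside the electronic energy, the energy that its harmonic vibrations keep at absolute zero.

The bromo member has a reaction energy of 26.9 kcal/mol in electronic energy, the formyl member one of 28.5 kcal/mol; the bromo member's reaction energy is the lower of the two, by 1.6 kcal/mol.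

In the zero-point-corrected energy, 22.5 kcal/mol is computed as the reaction energy of the bromo member, 24.4 kcal/mol as that of the formyl member: a difference of 1.9 kcal/mol, and the bromo member lies lower.

The formyl member's reaction energy less the bromo member's equals the energy of an exchange on paper, in which the formyl member's reaction runs forwards and the bromo member's backwards.

On going from electronic energy to the zero-point-corrected energy the reaction energy of the bromo member shifts by -4.4 kcal/mol, the one of the formyl member by -4.1 kcal/mol; with its sign, the difference is +1.6 kcal/mol before and +1.9 kcal/mol after the change, 0.3 kcal/mol apart.

The count for this class covers 320 pairs built from 264 reactions: signs aside, the median is 4.1 kcal/mol for a reaction energy's shift and 0.1 kcal/mol for a difference's change, and 0.3 kcal/mol bounds the change in eight pairs out of ten; 192 pairs can be ranked in electronic energy, and in the zero-point-corrected energy the ranking is unchanged in 178, reversed in none and lost, as too close, in 14; this pair was itself counted.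

For a pair of the class that was not counted, take the difference as it stands in electronic energy and use that value in the zero-point-corrected energy: eight pairs out of ten stay within 0.3 kcal/mol; of the 192 ranked pairs the ranking survives in 178; one reaction energy alone shifts by 4.1 kcal/mol in the median, at least double the 0.1 kcal/mol of a difference; the accuracy of the harmonic treatment is not what these counts test.

This pair's own difference changes by 0.3 kcal/mol between the two settings, within the rule's 0.3 kcal/mol; and the bromo member keeps the lower reaction energy from electronic energy to the zero-point-corrected energy.

How often such an estimate holds was counted on some computed cases of the class; for further cases it may hold less often.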